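How close does the isopropyl radical stand to the methylene carbon of the substrate at the saddle point?

The step as drawn is `c1c(CC[C@@H]2[C@H]([C:4](C(=O)O2)=[CH2:7])C)ccc(c1)OC.C[CH:3]C>>[CH2:7]([CH:3](C)C)[C:4]1C(=O)O[C@H](CCc2ccc(cc2)OC)[C@H]1C`.

The drawing shows an attack of a carbon radical at the methylene carbon of an alkene that bears a carbonyl group.

Start with the drawn structures. In the substrate, C7 is the methylene carbon, joined to C4 by a double bond. C4 belongs to a five-membered ring that contains an ester group, and it sits between the carbonyl carbon of that group and a ring carbon that bears a methyl group. The other ring carbon next to the ring oxygen carries a two-carbon chain that leads to a methoxy-substituted benzene ring. In the isopropyl radical, the radical carbon is C3, and it carries two methyl groups.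

One bond forms, C7-C3, and none breaks as drawn. C7-C4 becomes a single bond, and in the product C4 is the radical carbon, next to the carbonyl carbon.

Two questions about geometry come up. With two methyl groups on C3, how far apart are C3 and C7 at the saddle point? And how much has C7-C4 stretched there?

The optimised transition state has a C7-C3 length of 2.36 Å at the saddle and C7-C4 at 1.35 Å in the transition state. On the reactant side stands C7-C4 at 1.32 Å at the path's start. On the product side stands C7-C4 at 1.48 Å at the product end of the path, alongside C7-C3 at 1.55 Å at the end of the path.

What remains are the energies: how much does this arrangement cost, and where does the step finish?

For these, barriers count from the complex of both partners, as gas-phase free energy (low modes after Grimme, 1 atm and 298 K).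

Coordinates and energies were computed with the neural network potential OrbMol v2.

Reaching the transition state costs a barrier of 4.5 kcal/mol. The start is one located arrangement of the partners, in one conformer, which need not be the lowest.

For the whole step, the calculation returns a -24.9 kcal/mol reaction energy from one end of the path to the other. The potential was trained to match ωB97M-V with def2-TZVPD.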